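Let us start by writing the step on the board: `CO[C:9](=[CH2:4])[CH2:3][N+:2](C)(C)[CH-:6][C:5](=O)OC>>CO[C:9]([CH2:4][C@H:6]([N:2](C)C)[C:5](=O)OC)=[CH2:3]`. On the left, N2 carries the formal positive charge and four carbon substituents: two methyl groups, the methylene C3 and the carbon C6. C6 carries the formal negative charge, one hydrogen and the ester group, which is attached through C5. The two opposite charges therefore sit on neighbouring atoms. From C3 we go on to C9, which bears a methoxy group and a double bond to the terminal methylene C4. On the right, C6 holds its hydrogen, its ester group and a neutral dimethylamino group, and it is now bonded to C4 as well. Reading across, C4-C6 forms and C3-N2 breaks. C9-C3 rises to a double bond, and C4-C9 drops to a single bond. The methoxy group stays on C9.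

As drawn, from left to right, this step is a [2,3]-sigmatropic rearrangement of an allylic sulfonium or ammonium ylide.

What do we write down as the barrier of this saddle point? How far does that number move as we go from one kind of energy to the next? What does the standard state do to it? And where does the step end up?

We fix the convention now: unless something else is named, an energy here is an electronic energy at ωB97M-V/def2-TZVP on geometries from B3LYP-D3(BJ)/def2-SVP in the gas phase and a barrier is counted from the reactant at its lowest located minimum. Our starting point on the board is a 16.6 kcal/mol barrier at ωB97M-V/def2-TZVP//B3LYP-D3(BJ)/def2-SVP in the gas phase, in electronic energy, above the reactant at its lowest located minimum.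

Now we take the corrections one at a time. Beside the starting point we write a 15.0 kcal/mol barrier at ωB97M-V/def2-TZVP//B3LYP-D3(BJ)/def2-SVP in the gas phase, in electronic energy with zero-point energy, above the reactant at its lowest located minimum.

The thermal terms come next. The enthalpy of activation is the difference in enthalpy between the transition state and the reactant. Our board now carries a 14.9 kcal/mol barrier at ωB97M-V/def2-TZVP//B3LYP-D3(BJ)/def2-SVP in the gas phase, in enthalpy, above the reactant at its lowest located minimum. Going from electronic energy to enthalpy at B3LYP-D3(BJ)/def2-SVP in the gas phase lowers the barrier, counted from the reactant at its lowest located minimum, by 1.7 kcal/mol.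

Free energy gets the next column, and we begin with every mode treated as harmonic. That column holds a 16.0 kcal/mol barrier at ωB97M-V/def2-TZVP//B3LYP-D3(BJ)/def2-SVP in the gas phase, in free energy (harmonic, 1 atm), above the reactant at its lowest located minimum. Going from electronic energy to free energy (harmonic, 1 atm) at B3LYP-D3(BJ)/def2-SVP in the gas phase moves the barrier, counted from the reactant at its lowest located minimum, by 0.6 kcal/mol: the two values count as about the same.

Then we change the treatment of the low modes. Our next entry is a 15.4 kcal/mol barrier at ωB97M-V/def2-TZVP//B3LYP-D3(BJ)/def2-SVP in the gas phase, in free energy (low modes after Grimme, 1 atm), above the reactant at its lowest located minimum.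

The standard state is the last thing we change. With harmonic modes, we note a 16.0 kcal/mol barrier at ωB97M-V/def2-TZVP//B3LYP-D3(BJ)/def2-SVP in the gas phase, in free energy (harmonic, 1 M), above the reactant at its lowest located minimum. With the low modes after Grimme, we note a 15.4 kcal/mol barrier at ωB97M-V/def2-TZVP//B3LYP-D3(BJ)/def2-SVP in the gas phase, in free energy (low modes after Grimme, 1 M), above the reactant at its lowest located minimum.

Where does the step lead?

The step has a -33.3 kcal/mol reaction energy at B3LYP-D3(BJ)/def2-SVP in the gas phase, in electronic energy, between the minima at the two ends of the path.

It also has a -32.4 kcal/mol reaction energy at ωB97M-V/def2-TZVP//B3LYP-D3(BJ)/def2-SVP in the gas phase, in electronic energy, between the minima at the two ends of the path.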